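How far along its path does the saddle point of this step stand, and does this step go with the others of its class?

Let us start at the reactant end of the path, where no bond has begun to change. The reaction as drawn is `C=[C:9]1[O:3][C:2](=O)[C@:8]1(C)C(=O)N(C)C>>C=[C:9]=[O:3].CN(C)C(=O)[C:8](C)=[C:2]=O`. As drawn, from left to right, this step is a [2+2] cycloreversion of a 4-alkylidene beta-lactone to two ketenes.

Take the reactant on its own, `C=[C:9]1[O:3][C:2](=O)[C@:8]1(C)C(=O)N(C)C`, and walk round its ring. The ring has four atoms: C9, O3, C2 and C8, in that order, with C8 bonded back to C9 to close it. O3 is the ring oxygen, bonded to C9 on one side and to C2 on the other. C2 carries a carbonyl oxygen outside the ring, so C2 and O3 form the ester link of the lactone. C9 carries an exocyclic double bond to a methylene end, and that is the alkylidene group in the name of the class. C8 is the quaternary ring carbon. Besides its two ring neighbours, C2 and C9, it bears a methyl group and a dimethylamide group, attached through the carbonyl carbon of the amide, whose nitrogen holds two methyl groups of its own. None of the four ring atoms carries a hydrogen.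

Now go round the ring bond by bond. Of its four bonds, C8-C9 and C2-O3 break, and these two stand opposite each other. The other two stay and change their order: C8-C2 rises to a double bond, and O3-C9 rises to a double bond. One molecule thus becomes two. The part holding C9 and O3 comes away as the ketene `C=[C:9]=[O:3]`, in which C9 stands between the methylene end and O3, doubly bonded to both. The part holding C8 and C2 comes away as the ketene `C[C:8](=[C:2]=O)C(=O)N(C)C`, in which C2 stands between C8 and its carbonyl oxygen. C8 there bears the methyl group and the dimethylamide group that it bore in the reactant.

Counted from the minimum at the reactant end of the path, the energies are electronic, at B3LYP-D3(BJ)/def2-SVP in the gas phase; how far a bond has come is measured by the share made of its change in Wiberg bond order from end to end of the path. 48.3 kcal/mol is the barrier, +17.0 kcal/mol the reaction energy. At the saddle point C8-C9 measures 1.77 Å (bond order 0.58) and C2-O3 measures 2.29 Å (bond order 0.14). There the two breaking bonds have come 63% of their way on the mean; in its class, 53 steps computed alike, the median is 57% and eight of ten lie between 54% and 62%: this step lies at the upper edge of that span, within a point of its end. Up to a reaction energy of +24.5 kcal/mol, their median, these steps make up the less uphill half, with saddle points at a median of 60%; the other half at 56%: in this class the bonds have come further at the saddle points of the less uphill steps; this step is of the less uphill half. Beside two other classes computed alike, from the most downhill on, each with its median reaction energy and the median of how far the bonds have come at its saddle points: 32 steps of the kind a 1,3-dipolar cycloaddition of a nitrile ylide to a nitrile: -57.0 kcal/mol, 23%; 34 steps of the kind a Diels-Alder reaction of a 2-pyrone with an alkene: -13.6 kcal/mol, 40%; this step's own class, 53 steps: +24.5 kcal/mol, 57%. In 0 of every 100 steps of this step's class the bond that stands in C8-C9's place is further along at the saddle point than the one in C2-O3's, in 98 the other way round; in 2 the two are level or no call can be made; in this step C2-O3 is the further along. On a next step of this step's class allow for 5 points to either side of the class's median: eight of ten or more of its steps lie within that. At the more reliable ωB97M-V/def2-TZVP the median reaction energy for the Diels-Alder reaction of a 2-pyrone with an alkene would be about -21 kcal/mol in place of -13.6 kcal/mol.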